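In the step `O=c1c(c(C(=O)NCc2ccc(F)cc2)nc2n1cc[cH:1][c:9]2N(C(c1ccncc1)=O)CC)O.[CH3:4]>>c12nc(C(NCc3ccc(F)cc3)=O)c(O)c(=O)n2C=C[C@H:1]([CH3:4])[C:9]1N(CC)C(=O)c1ccncc1`, how close do C4 and C1 stand at the saddle point, and how large is the barrier?

In kind, the step is an attack of a small carbon radical on a ring carbon of a six-membered aromatic ring. The small radical is the methyl radical, with C4 as its carbon. The substrate has two fused six-membered rings that share a nitrogen and a carbon. The ring under attack holds C1 and C9 side by side: C1 bears a hydrogen, and C9 bears the nitrogen of a tertiary amide with an ethyl group and a pyridinecarbonyl group. The other ring carries a ring carbonyl, a hydroxyl group and a secondary amide with a fluorobenzyl group on its nitrogen.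

Comparing the two sides, C1-C4 forms and no drawn bond breaks. C9-C1 becomes single. In the product, C1 holds its hydrogen and the methyl group, and C9 carries the unpaired electron.

Two questions remain for the geometry: how far apart are C1 and C4 at the transition state, and how far has C9-C1 moved from its length in the substrate? The substrate ring has C9-C1 measuring 1.35 Å at the path's start. The two partners show C1-C4 at 2.26 Å at the saddle point, with C9-C1 at 1.37 Å in the transition state. The methylated ring has C1-C4 at 1.54 Å at the path's end and C9-C1 measuring 1.50 Å at the product end of the path.

How high, then, is the climb? The source of the energies and coordinates is the neural network potential OrbMol v2. For the energies, values are gas-phase electronic energy, measured from the separated molecules. Addition of the methyl radical to C1 has a barrier of 6.6 kcal/mol. And the two sides of the step? Taken as drawn, the step has a -26.5 kcal/mol reaction energy between the separated, relaxed molecules of the two sides. The barrier is that of a single initial conformer. The potential imitates ωB97M-V/def2-TZVPD. To agree with DFT on like steps, the energy of the separated reactants was raised by four tenths of a kcal/mol.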